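Which bonds change in `FC(F)c1cc[c:4]([N:1]=[N+:2]=[N-:7])[n:6]c1>>FC(F)c1cc[c:4]2[n:1][n:2][n:7][n:6]2c1`, and what can I say about its barrier?

Start with the labels: N6-N7 is the bond to be made, and the drawing has no bond to break. As drawn, from left to right, this step is an azide-tetrazole ring closure. The reactant `[N-:7]=[N+:2]=[N:1][c:4]1ccc(C(F)F)c[n:6]1` is a pyridine ring with an azide group on C4, the ring carbon bonded to the ring nitrogen N6. The azide is a chain of three nitrogens: N1 is bonded to C4, N2 stands in the middle with a formal plus charge, and N7 stands at the end with a formal minus charge. A difluoromethyl group is attached to the ring carbon across the ring from C4. The new bond joins the end atom N7 to N6. The product `FC(F)c1cc[c:4]2[n:1][n:2][n:7][n:6]2c1` has a five-membered tetrazole ring made up of C4, N1, N2, N7 and N6, fused to the six-membered ring through C4 and N6. As drawn, the product carries no formal charges. C4-N1 gains double-bond character.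

Every barrier is taken from the reactant at its lowest located minimum; all barriers rest on electronic energies from B3LYP-D3(BJ)/def2-SVP; the structures are the gas-phase ones throughout, and a solvent model is laid on them in single-point calculations. From the gas phase to a conductor-like polarizable continuum model of acetonitrile this step's barrier goes from 21.0 kcal/mol to 19.1 kcal/mol: the change of medium shifts the barrier by -1.9 kcal/mol. Looking at all 414 counted steps of this class, the shift of the barrier has -1.2 kcal/mol as its median and -1.8 kcal/mol to -0.5 kcal/mol as the span of eight in ten; this step is one of the counted; it lies below that span. Turning to a further step of this class, its barrier in the gas phase less 1.2 kcal/mol stands for the one in the conductor-like model of acetonitrile; the margin on that is 0.7 kcal/mol, the farthest that the span runs from its median; the margin is as wide as the shift scatters in the class and says nothing of a model's accuracy; at 0.7 kcal/mol the margin is over half of the median's 1.2 kcal/mol: the rule says which way the barrier shifts rather than how far. This step's barrier by the rule is 21.0 kcal/mol less 1.2 kcal/mol, which is 19.8 kcal/mol, beside 19.1 kcal/mol computed in the conductor-like model of acetonitrile; the two lie 0.7 kcal/mol apart, inside the margin; with nothing taken off the gap would be 1.9 kcal/mol; a step past the span's end nearer the median may still be inside the margin, which goes by the longer side.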